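Notes to self, reading the drawing: `C/C(=C\Cc1c(O)cc(C)c(OC[CH:1]=[CH2:6])[c:8]1)CC/C=C(\C)Cc1cc(C)co1>>C/C(=C\Cc1c(O)cc(C)c2[c:8]1[CH2:6][CH:1]CO2)CC/C=C(\C)Cc1cc(C)co1`. C8 is the radical carbon of the ring. One ring neighbour of C8 carries the allyloxy group, and the other carries the long side chain. C6 is the terminal methylene of the allyl group, and C1 is its inner alkene carbon, joined to the methylene on oxygen. The reaction is a six-membered ring closure by an aryl radical onto an allyl group. One bond forms, C6-C8, and C6-C1 becomes a single bond. In the product the radical sits on C1, inside the new ring.

The forecaster reasoned that the aryl radical would be very reactive because its electron sat in a high-energy sigma orbital. It expected a strongly exothermic step with an early transition state. The forecaster assumed that intermolecular additions of this kind would have low barriers. The forecaster argued that this closure would pay an extra cost because the short tether would have to bring the far end of the alkene over the radical orbital. That cost should lift the barrier above the intermolecular one. The forecaster reasoned that an early transition state would leave the forming bond long, with the ring closure pulling the partners slightly closer than in an intermolecular approach.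

Now the geometry. The calculation shows C6-C1 measuring 1.32 Å at the path's start. Next to that stands C6-C8 measuring 2.29 Å at the saddle point, with C6-C1 of length 1.35 Å at the saddle. The forecast of 2.30 Å for C6-C8 proved 0.01 Å too long. The other side of the step shows C6-C8 measuring 1.51 Å at the end of the path and C6-C1 measuring 1.49 Å at the product end.

How high is the climb? Gas-phase electronic energy is meant, counted from the starting minimum. The coordinates and energies were taken from a neural network potential, OrbMol v2. This step has a barrier of 8.3 kcal/mol. The blind guess of 8.5 kcal/mol for the barrier ended up 0.2 kcal/mol too high. And where does the step finish? The computation shows a reaction energy of -35.6 kcal/mol, from one end of the path to the other. One initial conformer stands behind the barrier. The potential approximates ωB97M-V/def2-TZVPD.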